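The trifluoromethyl group of `FC(F)(F)[c:3]1nc[cH:6][n:5][n:8]1` sits on C3, a ring carbon bonded directly to N8. N8 is bonded to N5, and N5 is bonded to C6, a ring carbon that carries a hydrogen. In `CC(=O)C(C)(C)[C:7]#[CH:2]` the alkyne carbon C7 bears a carbon with two methyl groups and an acetyl group, while the terminal alkyne carbon C2 carries a hydrogen. The reaction as drawn is `FC(F)(F)[c:3]1nc[cH:6][n:5][n:8]1.CC(=O)C(C)(C)[C:7]#[CH:2]>>CC(=O)C(C)(C)[c:7]1[cH:6]cn[c:3](C(F)(F)F)[cH:2]1.[N:5]#[N:8]`. C3-C2 and C6-C7 form as new bonds, C3-N8 and N5-C6 break, and N5 and N8 leave as dinitrogen. The new six-membered ring holds one nitrogen, and C2 stands between C7 and the carbon with the trifluoromethyl group. As drawn, from left to right, this step is a Diels-Alder reaction of a triazine or pyridazine with an alkyne in which dinitrogen leaves in the same kinetic step. From the saddle point the path followed at this level leads down to the aromatic ring and dinitrogen; at the bicyclic adduct's geometry, far below the saddle point, it crosses a nearly flat shelf, falling only a little, without stopping at a minimum: on this path cycloaddition and loss of dinitrogen are one step.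

The saddle point and the minima on both sides were optimised at B3LYP-D3(BJ)/def2-SVP in the gas phase, and every other level here is a single point on those structures. How high does the saddle point stand at the geometry's own level? What do the other levels give for the same structures, and how far does each barrier lie from the first one? Energies are given in electronic energy at B3LYP-D3(BJ)/def2-SVP in the gas phase and a barrier is counted from the separated molecules, unless something else is named. The geometry's own level returns a barrier of 13.4 kcal/mol at B3LYP-D3(BJ)/def2-SVP in the gas phase, in electronic energy, above the separated molecules. The first single point yields a barrier of 24.1 kcal/mol at B3LYP/6-31G(d)//B3LYP-D3(BJ)/def2-SVP in the gas phase, in electronic energy, above the separated molecules. For the second, the calculation finds a barrier of 12.3 kcal/mol at B3LYP-D3(BJ)/6-31G(d)//B3LYP-D3(BJ)/def2-SVP in the gas phase, in electronic energy, above the separated molecules. The third brings a barrier of 16.4 kcal/mol at M06-2X/6-311+G(d,p)//B3LYP-D3(BJ)/def2-SVP in the gas phase, in electronic energy, above the separated molecules. The fourth gives a barrier of 16.9 kcal/mol at ωB97X-D/def2-SVP//B3LYP-D3(BJ)/def2-SVP in the gas phase, in electronic energy, above the separated molecules. The fifth gives a barrier of 21.4 kcal/mol at ωB97X-D/def2-TZVP//B3LYP-D3(BJ)/def2-SVP in the gas phase, in electronic energy, above the separated molecules.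

The step from the two reactants to the ring and dinitrogen has its own energy, taken here in the same order. The geometry's own level returns a reaction energy of -103.7 kcal/mol at B3LYP-D3(BJ)/def2-SVP in the gas phase, in electronic energy, between the separate, relaxed molecules of the two sides. The first single point yields a reaction energy of -98.4 kcal/mol at B3LYP/6-31G(d)//B3LYP-D3(BJ)/def2-SVP in the gas phase, in electronic energy, between the separate, relaxed molecules of the two sides. The second brings a reaction energy of -103.6 kcal/mol at B3LYP-D3(BJ)/6-31G(d)//B3LYP-D3(BJ)/def2-SVP in the gas phase, in electronic energy, between the separate, relaxed molecules of the two sides. The third gives a reaction energy of -105.0 kcal/mol at M06-2X/6-311+G(d,p)//B3LYP-D3(BJ)/def2-SVP in the gas phase, in electronic energy, between the separate, relaxed molecules of the two sides. The fourth comes to a reaction energy of -106.0 kcal/mol at ωB97X-D/def2-SVP//B3LYP-D3(BJ)/def2-SVP in the gas phase, in electronic energy, between the separate, relaxed molecules of the two sides. The fifth comes to a reaction energy of -104.7 kcal/mol at ωB97X-D/def2-TZVP//B3LYP-D3(BJ)/def2-SVP in the gas phase, in electronic energy, between the separate, relaxed molecules of the two sides.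

Each barrier can now be set against the one at the geometry's own level. For the first single point, from B3LYP-D3(BJ)/def2-SVP to B3LYP/6-31G(d)//B3LYP-D3(BJ)/def2-SVP the barrier, counted from the separated molecules, rises by 10.7 kcal/mol; both barriers are in electronic energy in the gas phase. For the second, from B3LYP-D3(BJ)/def2-SVP to B3LYP-D3(BJ)/6-31G(d)//B3LYP-D3(BJ)/def2-SVP the barrier, counted from the separated molecules, falls by 1.1 kcal/mol; both barriers are in electronic energy in the gas phase. For the third, from B3LYP-D3(BJ)/def2-SVP to M06-2X/6-311+G(d,p)//B3LYP-D3(BJ)/def2-SVP the barrier, counted from the separated molecules, rises by 3.0 kcal/mol; both barriers are in electronic energy in the gas phase. For the fourth, from B3LYP-D3(BJ)/def2-SVP to ωB97X-D/def2-SVP//B3LYP-D3(BJ)/def2-SVP the barrier, counted from the separated molecules, rises by 3.5 kcal/mol; both barriers are in electronic energy in the gas phase. For the fifth, from B3LYP-D3(BJ)/def2-SVP to ωB97X-D/def2-TZVP//B3LYP-D3(BJ)/def2-SVP the barrier, counted from the separated molecules, rises by 8.0 kcal/mol; both barriers are in electronic energy in the gas phase.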